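I start with the drawing: `c1c(O[C@@H]2O[C@H](CO)[C@@H](O)[C@H](O)[C@H]2O)cc2c(C(=O)C[C@H](O2)c2[c:4]c(OC[CH:5]=[CH2:9])c(c(O)c2)O)c1O>>Oc1cc(O[C@@H]2O[C@@H]([C@H]([C@@H]([C@H]2O)O)O)CO)cc2c1C(=O)C[C@H](O2)c1cc(c(O)c2[c:4]1[CH2:9][CH:5]CO2)O`. C4 is a ring carbon with an open valence. One neighbour of C4 carries the allyloxy oxygen. The other neighbour carries the ketone ring system with the sugar on it. C9 is the terminal methylene of the allyl group. C5 is the inner carbon, double-bonded to C9 and joined to the methylene next to the ether oxygen. The change drawn is an attack of an aryl radical on an allyl group that closes a six-membered ring.

What changes? C9-C4 forms. C9-C5 becomes single. The product as drawn has the unpaired electron on C5.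

How hard should this be? The forecaster reasoned that an aryl radical should be very reactive. It reasoned that attack at the unsubstituted terminal carbon should be easy. The forecaster expected the short tether to add some cost on top of the intrinsic barrier, since the chain would have to rotate and bring C9 up to C4. The forecaster expected an early transition state, with the forming bond long but compressed by the tether.

Now the saddle point. In the calculation it has C9-C4 measuring 2.33 Å in the transition state. The guess of 2.30 Å for C9-C4 came out 0.03 Å too short.

I turn to the other bond and set three pictures side by side: C9-C5 at 1.32 Å at the path's start, C9-C5 at 1.34 Å in the transition structure, and C9-C5 at 1.48 Å at the product end. I pair that with C9-C4 measuring 1.51 Å at the product end of the path.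

Now the height. The measure is gas-phase electronic energy, from the starting minimum. The source of both energies and geometries is the neural network potential OrbMol v2. I commit to the computed value, a barrier of 6.6 kcal/mol. The blind guess of 8.0 kcal/mol for the barrier lay 1.4 kcal/mol too high. The path began from one starting conformer.

Where does the step finish? The closure comes with a reaction energy of -39.1 kcal/mol, from start to end of the path. The potential approximates ωB97M-V in def2-TZVPD.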